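`COc1ccc([C:8]2=[CH:4][O:2][C@@H:6]2C)cc1`

The reactant is a four-membered ring of C8, C4, O2 and C6, taken in that order around the ring. C8 carries a phenyl ring with a methoxy group at the para position and is joined by a double bond to C4. C4 bears one hydrogen and is bonded to the ring oxygen O2. C6, the other neighbour of O2, is a stereocentre with one hydrogen and one methyl group, and it is also bonded to C8. The change as drawn is `COc1ccc([C:8]2=[CH:4][O:2][C@@H:6]2C)cc1>>COc1ccc(/[C:8]([CH:4]=[O:2])=[CH:6]\C)cc1`. The step drawn here, read from left to right, is a four-electron ring opening of a 2H-oxete.

In the drawn product the four-membered ring is gone. C4 and O2 are now the formyl group on C8, and C6 with its methyl group is the alkene carbon joined to C8. Four bonds differ between the two structures. O2-C6 breaks, O2-C4 rises to a double bond, C8-C6 rises to a double bond, and C4-C8 drops to a single bond. Of these four, one link between atoms is lost outright, and the other three keep their atoms joined. C8 has the same three carbon neighbours on both sides of the arrow: the aryl carbon, C4 and C6. The hydrogens on C4 and C6 also stay where they are, and the oxygen goes from two neighbours to one.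

For the bonds, the bond orders are of Wiberg's kind, in the IAO basis and the charges are IAO charges. Three questions remain open. How high is the climb? Where on the path does the transition state lie? How does the product end stand against the reactant end? For the path, barriers are counted from the minimum at the reactant end of the path; unless something else is named they are given in electronic energy, in the gas phase, at B3LYP-D3(BJ)/def2-SVP.

The bond to watch is O2-C6, the link that is lost in the drawn change. 1% into the stretch of the path in which the bonds change, the electronic energy at B3LYP-D3(BJ)/def2-SVP in the gas phase stands at 10.7 kcal/mol above the minimum at the reactant end of the path; O2-C6 is 1.61 Å long (bond order 0.85).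

The next place to look is the top of the path. The climb to the saddle point comes out as a barrier of 23.7 kcal/mol in electronic energy above the minimum at the reactant end of the path at B3LYP-D3(BJ)/def2-SVP in the gas phase, next to a barrier of 26.5 kcal/mol in electronic energy above the minimum at the reactant end of the path at ωB97M-V/def2-TZVP//B3LYP-D3(BJ)/def2-SVP in the gas phase. Where does this saddle point stand among the bond changes? The transition state comes at 49% of the stretch of the path in which the bonds change, and judged by how far the bond changes have come, the transition state is central. What shape does the path have? The path runs in one stage. And where does the breaking bond reach the midpoint of its change? O2-C6 is half changed at 52% of the stretch of the path in which the bonds change.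

The place to look next is the other side of the saddle point, at the same carbon-oxygen bond. 96% into the stretch of the path in which the bonds change, the electronic energy at B3LYP-D3(BJ)/def2-SVP in the gas phase stands at 10.2 kcal/mol above the minimum at the reactant end of the path; O2-C6 is 2.31 Å long (bond order 0.13).

At 96% of that stretch the path is not yet at its end: the energy there lies 33.6 kcal/mol above the minimum at the product end of the path. The calculation gives a -23.4 kcal/mol reaction energy in electronic energy between the minima at the two ends of the path at B3LYP-D3(BJ)/def2-SVP in the gas phase.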